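How far along its path does the saddle point of this step lie, and where does that stand among the steps of its class?

In the reaction as drawn, `CO[C:2]1=[CH:11][C@H:6]2[C:9](=O)[O:1][C@:4]1(C(F)(F)F)[CH:7]=[CH:5]2>>O=[C:9]=[O:1].CO[c:2]1[c:4](C(F)(F)F)[cH:7][cH:5][cH:6][cH:11]1`, the trifluoromethyl group stands on C4, which also carries O1, and the methoxy group stands on the neighbouring C2. As drawn, from left to right, this step is a retro-Diels-Alder loss of carbon dioxide from the bicyclic adduct of a 2-pyrone and an alkyne.

The reactant has two bridgehead atoms, C4 and C6, joined by three bridges of two atoms each: C2 and C11, C7 and C5, O1 and C9. C4 bears no hydrogen; its four neighbours are O1, C2, C7 and the carbon of the trifluoromethyl group. C6 bears one hydrogen and is bonded to C9, C11 and C5. C9 is a carbonyl carbon, bonded to C6 and O1 and double-bonded to its second oxygen. C2 carries the methoxy group and a double bond to C11, which bears one hydrogen. C7 and C5 are joined by the other double bond and bear one hydrogen each. The six carbons C2, C11, C6, C5, C7 and C4 form a ring, and O1 and C9 link C4 to C6 across it.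

Two bonds break in this step: C6-C9 and C4-O1. Each joins the bridge of O1 and C9 to a bridgehead atom. C6-C9 breaks at the carbonyl carbon, and C4-O1 breaks at the carbon that bears the trifluoromethyl group. The bridge leaves as carbon dioxide, `O=[C:9]=[O:1]`, made of C9, O1 and the second oxygen, and O1-C9 rises to a double bond. The six ring carbons remain as the benzene ring of `CO[c:2]1[cH:11][cH:6][cH:5][cH:7][c:4]1C(F)(F)F`. C6-C5, C6-C11, C7-C4 and C4-C2, drawn single in the reactant, gain double-bond character there. C5-C7 and C11-C2, drawn double in the reactant, stand in that ring as well. The trifluoromethyl and methoxy groups stay on C4 and C2, now neighbouring ring atoms, and C7, C5, C6 and C11 each carry one hydrogen.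

At B3LYP-D3(BJ)/def2-SVP in the gas phase: electronic energies, counted from the minimum at the reactant end of the path; a bond's progress is the share made of its change in Wiberg bond order between the path's two ends. The barrier comes to 17.2 kcal/mol, the reaction energy to -53.9 kcal/mol. The saddle point in numbers: C6-C9 1.74 Å (bond order 0.65) and C4-O1 1.93 Å (bond order 0.44). On the mean the two breaking bonds have come 40% of their way at the saddle point; the 372 steps of its class computed alike show a median of 39%, eight of ten between 36% and 41%: this step lies at the upper edge of that span, within a point of its end. Of these steps the half with a reaction energy of -53.4 kcal/mol or under has its saddle points at a median of 39%, the other half at 39%: within a point of each other: in this class the two halves do not part; this step is of the more downhill half. Its class beside two others computed alike, in the order of their median reaction energies; each gives that median and the median of how far the bonds have come at the saddle points: this step's class, 372 steps: -53.4 kcal/mol, 39%; a rearrangement of an isocyanide to a nitrile, 195 steps: -19.3 kcal/mol, 61%; a 1,3-shift of a silyl group from carbon to oxygen, 171 steps: -7.8 kcal/mol, 54%. Over the steps of this step's class the bond in C6-C9's place is the further along at the saddle point in 0 of every 100, the one in C4-O1's place in 83; in 17 the two are level or no call can be made; in this step C4-O1 is the further along. Within 3 points of the median of this step's class: there lie eight of ten or more of its steps, and so much a next step of the class has to allow for.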